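`C[CH:2]=[C:5]=O.CC(C)(C)OC[CH:3]=[O:8]`

Two bonds have to be made in this step: C2-C3 forms and C5-O8 forms. Two others stay in place and give up their double-bond character: C2-C5 drops to a single bond and C3-O8 drops to a single bond. Reading the partners, C2 is the carbon of the ketene `C[CH:2]=[C:5]=O` that carries the methyl group, and C5 is its central carbon, which keeps its oxygen. C3 and O8 are the carbon and oxygen of the aldehyde group in `CC(C)(C)OC[CH:3]=[O:8]`. The tert-butoxy group is attached through a methylene to C3, and none of its bonds changes. Drawn out, the product `C[C@@H:2]1[C:5](=O)[O:8][C@@H:3]1COC(C)(C)C` is a beta-lactone, a four-membered ring of three carbons and one oxygen. C2 and C3 both end up as stereocentres, with the methyl group on one and the ether side chain on the other.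

The saddle point between these two sides, and the minima on both sides, were optimised at B3LYP-D3(BJ)/def2-SVP. Two other levels, PBE0-D3(BJ)/def2-TZVP and ωB97X-D/def2-SVP, were then used as single points on those same structures. How high is the barrier at each level? How far apart do the levels put it? And what does the reaction energy come to at each of the three?

Unless something else is named, an energy here is an electronic energy at B3LYP-D3(BJ)/def2-SVP in the gas phase, and a barrier is counted from the separated molecules. Start with the barrier: the calculation gives a barrier in electronic energy above the separated molecules at B3LYP-D3(BJ)/def2-SVP in the gas phase that comes to 18.3 kcal/mol. The first of the single points brings a barrier in electronic energy above the separated molecules at PBE0-D3(BJ)/def2-TZVP//B3LYP-D3(BJ)/def2-SVP in the gas phase that comes to 17.9 kcal/mol. The second brings a barrier in electronic energy above the separated molecules at ωB97X-D/def2-SVP//B3LYP-D3(BJ)/def2-SVP in the gas phase that comes to 21.8 kcal/mol.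

Now the other end of the step, the lactone set against the two starting molecules. Here the optimised structures come with a reaction energy of -35.8 kcal/mol in electronic energy between the separate, relaxed molecules of the two sides at B3LYP-D3(BJ)/def2-SVP in the gas phase. The first single point returns a reaction energy of -39.0 kcal/mol in electronic energy between the separate, relaxed molecules of the two sides at PBE0-D3(BJ)/def2-TZVP//B3LYP-D3(BJ)/def2-SVP in the gas phase. The second returns a reaction energy of -41.2 kcal/mol in electronic energy between the separate, relaxed molecules of the two sides at ωB97X-D/def2-SVP//B3LYP-D3(BJ)/def2-SVP in the gas phase.

That leaves the question of how far the barrier differs from one level to the next, taken against the level of the structures. Set against B3LYP-D3(BJ)/def2-SVP, PBE0-D3(BJ)/def2-TZVP//B3LYP-D3(BJ)/def2-SVP moves the barrier, counted from the separated molecules, by 0.4 kcal/mol, which counts as about the same, both in electronic energy in the gas phase. For the second single point, set against B3LYP-D3(BJ)/def2-SVP, ωB97X-D/def2-SVP//B3LYP-D3(BJ)/def2-SVP raises the barrier, counted from the separated molecules, by 3.5 kcal/mol, both in electronic energy in the gas phase.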